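`C[C:5](=[O:7])[C:8](c1ccco1)=[C:3]=[O:1].C[CH:9]=[O:4]>>C[C:5]1=[C:8](c2ccco2)[C:3](=[O:1])[O:4][C@H:9](C)[O:7]1`

`C[C:5](=[O:7])[C:8](c1ccco1)=[C:3]=[O:1].[CH2:9]=[O:4]>>C[C:5]1=[C:8](c2ccco2)[C:3](=[O:1])[O:4][CH2:9][O:7]1`

One class holds both reactions shown: taken from left to right as drawn, either one is a [4+2] cycloaddition of an alpha-oxoketene with a carbonyl compound to a 1,3-dioxin-4-one.

The same alpha-oxoketene stands on the left-hand side of both reactions: C8 bears a furan ring and is joined to the ketene carbon C3, which carries O1, and to the carbonyl carbon C5, which carries O7. The partner beside it has a carbonyl group of C9 and O4; it is acetaldehyde in the methyl member and formaldehyde in the hydrogen member. The right-hand side of each reaction is one molecule, with a six-membered ring of C5, C8, C3, O4, C9 and O7. Two bonds are new there, O7-C9 and C3-O4, and these close the ring. C5-C8 rises to a double bond. O7-C5, C8-C3 and C9-O4 each drop to a single bond, which removes the double bonds drawn between those atoms on the left-hand side. The one group that is changed is the group on C9: a methyl group in the methyl member, a hydrogen atom in the hydrogen member. On the left-hand side it sits on the carbonyl carbon of the partner. On the right-hand side it sits on the ring carbon between O4 and O7. On both sides, then, it stands on an atom whose bonds change.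

Reaction energies are ranked with their signs, the more negative being the lower, and not ranked at 1.0 kcal/mol or less apart; right-hand side less left-hand side, taken between the separate, relaxed molecules of the two sides: that is either member's reaction energy; the four reaction energies are electronic energies, computed at B3LYP-D3(BJ)/def2-SVP; reactants and products keep their gas-phase structures, and the solvent model is applied to these in a single-point calculation.

In the gas phase the methyl member shows a reaction energy of -36.6 kcal/mol, the hydrogen member one of -39.0 kcal/mol: the hydrogen member is lower in reaction energy by 2.4 kcal/mol.

For the reaction energy in a conductor-like polarizable continuum model of acetonitrile the calculation returns -34.5 kcal/mol for the methyl member and -37.7 kcal/mol for the hydrogen member; the two differ by 3.2 kcal/mol, with the hydrogen member the lower.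

Run the hydrogen member's reaction forwards and the methyl member's backwards, on paper: the energy of that exchange is the hydrogen member's reaction energy less the methyl member's.

Putting the conductor-like model of acetonitrile in place of the gas phase shifts the methyl member's reaction energy by +2.1 kcal/mol and the hydrogen member's by +1.3 kcal/mol: the difference goes from -2.4 kcal/mol to -3.2 kcal/mol, a change of 0.8 kcal/mol.

The count for this class covers 824 pairs built from 468 reactions: 0.5 kcal/mol is the median size of a difference's change, 1.7 kcal/mol that of a reaction energy's shift; in eight pairs out of ten the change is 1.1 kcal/mol or less; 551 pairs can be ranked in the gas phase, and in the conductor-like model of acetonitrile the ranking is unchanged in 502, reversed in 1 and lost, as too close, in 48; this pair is part of that count.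

If the pair is a new one of this class, no correction is applied: the difference in the gas phase is taken over in the conductor-like model of acetonitrile, and eight times out of ten that misses by 1.1 kcal/mol or less; the ranking is kept in 502 of 551 ranked pairs; for a single reaction energy the median shift is 1.7 kcal/mol, two times the difference's 0.5 kcal/mol or more; what is measured is the change of medium, not the error of the continuum model.

In this pair the difference changes by 0.8 kcal/mol, within the rule's 1.1 kcal/mol; the hydrogen member stays the lower member, in the gas phase and in the conductor-like model of acetonitrile.

How often such an estimate holds was counted on some computed cases of the class; for further cases it may hold less often.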